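`C[C@@H:7]1C[C:8](O)=[N:3][C:4]1=O`

Student: C7-C8 has to be made and C7-C4 broken in `C[C@@H:7]1C[C:8](O)=[N:3][C:4]1=O>>C[C@@H:7]1C[C@:8]1(O)[N:3]=[C:4]=O`: what goes on at these atoms, and what barrier comes with it?

Tutor: What changes in this step is this: a carbon-carbon bond forms, a carbon-carbon bond breaks, a carbon-nitrogen single bond becomes a double bond and a carbon-nitrogen double bond becomes a single bond; the class of this step holds steps that start from one molecule, taken from two public data sets and computed anew, that share one pattern of such changes with it. For the class it counts which bonds change and which of them share an atom, nothing else in the molecule; no member has more than 10 non-hydrogen atoms.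

Start with the reactant, a five-membered ring of C7, a methylene carbon, C8, N3 and C4. C7 bears a methyl group and a hydrogen. C8 bears a hydroxy group and is joined to N3 by a double bond. N3 carries no hydrogen and has a single bond to C4. C4 is a carbonyl carbon, and its remaining bond goes to C7.

C7-C4 breaks, and the five-membered ring opens. C7-C8 forms across the ring. C8-N3 drops to a single bond, and C4-N3 rises to a double bond. At the saddle point, C7, C8, N3 and C4 make a ring of four atoms.

The product is a cyclopropane, whose new three-membered ring holds C7, C8 and the methylene carbon. C8 now bears the hydroxy group and a nitrogen substituent, and C4, outside the ring, has double bonds to N3 and to its oxygen, as an isocyanate group.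

The two barriers told here count from the minimum at the reactant end of the path; in this class one molecule passes through the saddle point; all at B3LYP-D3(BJ)/def2-SVP in the gas phase, the geometries and harmonic frequencies too. Zero-point energy is what a molecule's vibrations keep at absolute zero; a barrier takes in its change from starting point to saddle point. This step's barrier: 72.9 kcal/mol in electronic energy, 70.3 kcal/mol with zero-point energy; the correction is -2.6 kcal/mol. 139 steps of the class are counted: their median correction is -2.6 kcal/mol, and four of five run from -3.7 kcal/mol to -1.7 kcal/mol; this step's correction lies inside that range. To estimate a further step of this class, take 2.6 kcal/mol off its electronic barrier and expect to be within 1.1 kcal/mol, as for at least four in five counted steps. Here: 72.9 kcal/mol less 2.6 kcal/mol leaves 70.3 kcal/mol, against 70.3 kcal/mol computed: 0.0 kcal/mol apart, inside the margin.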